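Question: which bonds change along the path of `c1ccc([NH2+:5][BH3-:7])cc1.C1CC1[N:1]=[CH2:9]>>c1ccc([NH:5][BH2:7])cc1.C1CC1[NH:1][CH3:9]`, where does the transition state lie, and how high is the barrier?

Two bonds have to be made, H5-N1 and H7-C9, and two have to be broken, H5-N5 and B7-H7. As drawn, from left to right, this step is a transfer of two hydrogens from an amine borane to an imine. N5 carries the phenyl ring, B7, H5 and one other hydrogen, and it bears the formal positive charge. B7 carries N5, H7 and two other hydrogens, and it bears the formal negative charge. The imine has a cyclopropyl group on N1, and N1 is double-bonded to the methylene carbon C9. H5 therefore moves from nitrogen to nitrogen, from N5 to N1, and H7 moves from boron to carbon, from B7 to C9. The phenyl ring and the cyclopropyl group carry none of the bonds that change as drawn.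

The drawn products are `[BH2:7][NH:5]c1ccccc1` and `[CH3:9][NH:1]C1CC1`. On the right, C9-N1 drops to a single bond, and C9 is a methyl group on N1, which bears the former H5. On the left, N5 stays bonded to B7 and to the phenyl ring, and it keeps its other hydrogen. B7 keeps its two other hydrogens. Neither drawn product carries a formal charge.

Three things are open: the place of the transition state, the state of the four bonds there, and the height of the climb. Here the level is B3LYP-D3(BJ)/def2-SVP in the gas phase, energies are told in electronic energy and a barrier is measured from the complex of the two partners, save where something else is named. Bond orders are Wiberg bond orders in the IAO basis.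

Where does the transition state lie? The transition state lies at 38% of the stretch of the path in which the bonds change. The atoms to look at there are H5, between N5 and N1, and H7, between B7 and C9. Once 38% of the stretch of the path in which the bonds change lies behind, the electronic energy at B3LYP-D3(BJ)/def2-SVP in the gas phase has come to 19.1 kcal/mol above the complex of the two partners; H5-N1 measures 1.30 Å (bond order 0.43), H7-C9 measures 1.64 Å (0.26), H5-N5 measures 1.26 Å (0.46), B7-H7 measures 1.32 Å (0.68). How far along is each hydrogen's pair of bonds there? At the transition state, H5-N5 and H5-N1 are about equally far along, and B7-H7 and H7-C9 are about equally far along at the transition state. Is this transition state early or late? Early or late is judged here by the bond orders: on average the four forming and breaking bonds have come 35% of their way at the transition state (early under 40%, late over 60%), which makes it early; the place on the way, in per cent of the stretch, is a second measure.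

How high is the barrier? The calculation gives a 19.1 kcal/mol barrier at B3LYP-D3(BJ)/def2-SVP in the gas phase, in electronic energy, above the complex of the two partners. Beside it stands a 23.5 kcal/mol barrier at ωB97M-V/def2-TZVP//B3LYP-D3(BJ)/def2-SVP in the gas phase, in electronic energy, above the complex of the two partners.

The same four bonds, H5-N1, H7-C9, H5-N5 and B7-H7, are the ones to read at the next point. Once 75% of the stretch of the path in which the bonds change lies behind, the electronic energy at B3LYP-D3(BJ)/def2-SVP in the gas phase has come to 6.6 kcal/mol below the complex of the two partners; H5-N1 measures 1.01 Å (bond order 0.84), H7-C9 measures 1.14 Å (0.81), H5-N5 measures 1.78 Å (0.06), B7-H7 measures 1.76 Å (0.13). At 75% of that stretch the path is not yet at its end: the energy there lies 19.3 kcal/mol above the minimum at the product end of the path. The step has a -25.9 kcal/mol reaction energy at B3LYP-D3(BJ)/def2-SVP in the gas phase, in electronic energy, between the minima at the two ends of the path.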